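`COC[C@@H:6]1[CH:2]=[CH:8][CH2:7][C:5](=O)[O:9]1`

C6 bears the methoxymethyl group and is bonded to the ring oxygen O9. O9 is bonded to the carbonyl carbon C5, and C5 is bonded to the methylene carbon C7. The remaining ring atoms, C8 and C2, share a double bond that links C7 to C6. The reactant `COC[C@@H:6]1[CH:2]=[CH:8][CH2:7][C:5](=O)[O:9]1` is a six-membered lactone. On the way to the diene `[CH2:7]=[CH:8]/[CH:2]=[CH:6]\COC` and carbon dioxide `O=[C:5]=[O:9]`, C7-C5 and C6-O9 break. C7-C8, C2-C6 and O9-C5 each rise to a double bond, and C8-C2 drops to a single bond.

From the structures one would expect a barrier set mainly by the cost of stretching two sigma bonds before the new pi bonds are well formed. The forecaster reasoned that the carbon-oxygen bond at C6 should be weaker and more polar than a carbon-carbon bond. It reasoned that this bond should break ahead of the other, which should lower the barrier somewhat. For the reaction energy, the forecaster reasoned that trading two sigma bonds for two pi bonds would by itself cost energy. It reasoned that the unusually stable carbon dioxide and the conjugated diene should outweigh that cost, so the step should be downhill in electronic energy.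

Barriers are counted from the reactant at its lowest located minimum; unless something else is named they are given in electronic energy, in the gas phase, at ωB97M-V/def2-TZVP//B3LYP-D3(BJ)/def2-SVP. The calculation finds a 52.3 kcal/mol barrier in electronic energy above the reactant at its lowest located minimum at ωB97M-V/def2-TZVP//B3LYP-D3(BJ)/def2-SVP in the gas phase. The blind forecast of 39.0 kcal/mol for the barrier in electronic energy above the reactant at its lowest located minimum at ωB97M-V/def2-TZVP//B3LYP-D3(BJ)/def2-SVP in the gas phase was 13.3 kcal/mol too low. For the whole step, the two sides are separated by a reaction energy in electronic energy between the separate, relaxed molecules of the two sides at ωB97M-V/def2-TZVP//B3LYP-D3(BJ)/def2-SVP in the gas phase that comes to 5.6 kcal/mol. As for the balance of the two sides, the blind forecast of -6.0 kcal/mol for the reaction energy in electronic energy between the separate, relaxed molecules of the two sides at ωB97M-V/def2-TZVP//B3LYP-D3(BJ)/def2-SVP in the gas phase was 11.6 kcal/mol too low.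

A second starting point lies on the path itself. Counted from there, the same saddle point stands at a 51.1 kcal/mol barrier in electronic energy above the minimum at the reactant end of the path at ωB97M-V/def2-TZVP//B3LYP-D3(BJ)/def2-SVP in the gas phase.

Next comes the level of theory. The barrier in electronic energy above the reactant at its lowest located minimum in the gas phase, always with the saddle point and the minima on both sides as optimised at B3LYP-D3(BJ)/def2-SVP, comes to 45.7 kcal/mol at B3LYP-D3(BJ)/def2-SVP, 44.4 kcal/mol at B3LYP/6-31G(d), 42.0 kcal/mol at B3LYP-D3(BJ)/def2-TZVP, 49.1 kcal/mol at ωB97X-D/6-311+G(d,p) and 52.3 kcal/mol at ωB97M-V/def2-TZVP. Three shifts stand beside these values. In electronic energy in the gas phase, the change from B3LYP-D3(BJ)/def2-SVP to B3LYP/6-31G(d)//B3LYP-D3(BJ)/def2-SVP lowers the barrier, counted from the reactant at its lowest located minimum, by 1.3 kcal/mol. Next, in electronic energy in the gas phase, the change from B3LYP-D3(BJ)/def2-SVP to B3LYP-D3(BJ)/def2-TZVP//B3LYP-D3(BJ)/def2-SVP lowers the barrier, counted from the reactant at its lowest located minimum, by 3.7 kcal/mol. Finally, in electronic energy in the gas phase, the change from B3LYP-D3(BJ)/def2-SVP to ωB97X-D/6-311+G(d,p)//B3LYP-D3(BJ)/def2-SVP raises the barrier, counted from the reactant at its lowest located minimum, by 3.4 kcal/mol.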